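Student: How high is the barrier for this fragmentation, and how does the number depend on the level at which it is evaluated?

Tutor: Let us begin with the molecule as drawn, `C#[C:3][CH2:1][N:6](O)[C:7](C)=O`. The nitrogen N6 carries three groups: a hydroxyl group, the methylene carbon C1, and the carbonyl carbon C7 of an acetyl group. C1 in turn is bonded to C3, the inner carbon of a terminal alkyne. C7 bears a methyl group and the carbonyl oxygen.

Now look at the products, `O[N:6]=[CH2:1]` and `C#[C:3][C:7](C)=O`. The alkyne carbon ends up on the acetyl carbon, so C7-C3 forms. The bond C1-C3 breaks, and N6-C7 breaks as well. C1-N6 rises to a double bond. The whole change reads `C#[C:3][CH2:1][N:6](O)[C:7](C)=O>>O[N:6]=[CH2:1].C#[C:3][C:7](C)=O`. The four atoms C1, C3, C7 and N6 take part, and at the saddle point the reacting atoms form a ring of four atoms.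

The saddle point and the minima on both sides were optimised at B3LYP-D3(BJ)/def2-SVP, and every other level is a single point on those structures. Before any energy, the convention: the level is B3LYP-D3(BJ)/def2-SVP in the gas phase and the energies are given in electronic energy, unless something else is named; a barrier is counted from the minimum at the reactant end of the path.

What is open, then? What does the dispersion term do to the barrier? What does the change to the other level do to it? And how high is the barrier at each level?

The shifts come ahead of the barriers. On the dispersion term, at B3LYP-D3(BJ)/def2-SVP, in electronic energy, the D3(BJ) dispersion term lowers the barrier, counted from the minimum at the reactant end of the path, by 1.2 kcal/mol. On the change of level, in electronic energy in the gas phase, the change from B3LYP-D3(BJ)/def2-SVP to M06-2X/def2-TZVP//B3LYP-D3(BJ)/def2-SVP raises the barrier, counted from the minimum at the reactant end of the path, by 3.2 kcal/mol.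

Next the reaction energies, which belong to the minima at the two ends. For the geometry's own level the calculation finds a reaction energy in electronic energy between the minima at the two ends of the path at B3LYP-D3(BJ)/def2-SVP in the gas phase that comes to 23.2 kcal/mol. Leaving out the dispersion term yields a reaction energy in electronic energy between the minima at the two ends of the path at B3LYP/def2-SVP//B3LYP-D3(BJ)/def2-SVP in the gas phase that comes to 22.3 kcal/mol. The third level has a reaction energy in electronic energy between the minima at the two ends of the path at M06-2X/def2-TZVP//B3LYP-D3(BJ)/def2-SVP in the gas phase that comes to 23.8 kcal/mol.

Finally your question itself, the height of the barrier: with the saddle point and the minima on both sides kept as optimised at B3LYP-D3(BJ)/def2-SVP, the barrier in electronic energy above the minimum at the reactant end of the path in the gas phase comes to 85.4 kcal/mol at B3LYP-D3(BJ)/def2-SVP, 86.7 kcal/mol at B3LYP/def2-SVP and 88.7 kcal/mol at M06-2X/def2-TZVP.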